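The reactant is `CC[C@H:6]([CH2:4]C=O)[O:8][C:5](SC)=[S:9]`. On C6 sit an ethyl group and the oxygen O8, and C4 next to it bears the aldehyde group and the hydrogen H4. O8 is bonded to C5, which carries the thiocarbonyl sulfur S9 and a second sulfur with a methyl group.

Which bonds change? The step as drawn is `CC[C@H:6]([CH2:4]C=O)[O:8][C:5](SC)=[S:9]>>CC/[CH:6]=[CH:4]\C=O.CS[C:5](=[O:8])[SH:9]`. As drawn, from left to right, this step is a Chugaev elimination. H4-S9 forms, while H4-C4 and C6-O8 break. C4-C6 rises to a double bond, O8-C5 rises to a double bond, and C5-S9 drops to a single bond. The reacting atoms form a ring of six atoms at the transition state, where the aldehyde carbonyl is s-cis to the forming C4-C6 double bond.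

How high should the barrier be, and where should the products lie? The forecaster reasoned that H4 should be comparatively acidic on a carbon bearing the aldehyde group. It expected the forming C4-C6 double bond to be conjugated with that carbonyl. The forecaster argued that these features should ease the barrier against a plain alkyl case. The forecaster reasoned that losing H4-C4 and C6-O8 would be offset by the conjugated double bond, the stronger carbonyl and the new H4-S9 bond. The forecaster expected the products to lie below the reactant in electronic energy.

What does the climb come to? Energies are given in electronic energy at ωB97M-V/def2-TZVP//B3LYP-D3(BJ)/def2-SVP in the gas phase and a barrier is counted from the reactant at its lowest located minimum, unless something else is named. The calculation finds a 40.1 kcal/mol barrier in electronic energy above the reactant at its lowest located minimum at ωB97M-V/def2-TZVP//B3LYP-D3(BJ)/def2-SVP in the gas phase. On the height of the saddle point, the blind forecast of 34.0 kcal/mol for the barrier in electronic energy above the reactant at its lowest located minimum at ωB97M-V/def2-TZVP//B3LYP-D3(BJ)/def2-SVP in the gas phase turned out 6.1 kcal/mol too low.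

Which number belongs to which kind of energy? Zero-point energy enters with a 35.2 kcal/mol barrier in electronic energy with zero-point energy above the reactant at its lowest located minimum at ωB97M-V/def2-TZVP//B3LYP-D3(BJ)/def2-SVP in the gas phase. Enthalpy comes next, with a 35.3 kcal/mol barrier in enthalpy above the reactant at its lowest located minimum at ωB97M-V/def2-TZVP//B3LYP-D3(BJ)/def2-SVP in the gas phase. The free energy of activation is the difference in free energy between the saddle point and the reactant at its lowest located minimum. The harmonic treatment yields a 34.9 kcal/mol barrier in free energy (harmonic, 1 atm) above the reactant at its lowest located minimum at ωB97M-V/def2-TZVP//B3LYP-D3(BJ)/def2-SVP in the gas phase, and the other standard state yields a 34.9 kcal/mol barrier in free energy (harmonic, 1 M) above the reactant at its lowest located minimum at ωB97M-V/def2-TZVP//B3LYP-D3(BJ)/def2-SVP in the gas phase. Low modes treated apart give a 35.2 kcal/mol barrier in free energy (low modes after Grimme, 1 atm) above the reactant at its lowest located minimum at ωB97M-V/def2-TZVP//B3LYP-D3(BJ)/def2-SVP in the gas phase, and the other standard state then gives a 35.2 kcal/mol barrier in free energy (low modes after Grimme, 1 M) above the reactant at its lowest located minimum at ωB97M-V/def2-TZVP//B3LYP-D3(BJ)/def2-SVP in the gas phase. At B3LYP-D3(BJ)/def2-SVP in the gas phase, free energy (low modes after Grimme, 1 M) in place of electronic energy lowers the barrier, counted from the reactant at its lowest located minimum, by 4.9 kcal/mol.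

What do other levels make of the same saddle point? One set of structures, the saddle point and the minima on both sides as optimised at B3LYP-D3(BJ)/def2-SVP, gives a barrier in electronic energy above the reactant at its lowest located minimum in the gas phase of 33.5 kcal/mol at B3LYP-D3(BJ)/def2-SVP, 41.0 kcal/mol at M06-2X/def2-TZVP, 36.1 kcal/mol at PBE0-D3(BJ)/def2-SVP, 34.7 kcal/mol at PBE0-D3(BJ)/def2-TZVP and 40.1 kcal/mol at ωB97M-V/def2-TZVP. With B3LYP-D3(BJ)/def2-SVP as the reference, M06-2X/def2-TZVP//B3LYP-D3(BJ)/def2-SVP gives a barrier, counted from the reactant at its lowest located minimum, that is 7.5 kcal/mol higher, in electronic energy in the gas phase. Then, with B3LYP-D3(BJ)/def2-SVP as the reference, PBE0-D3(BJ)/def2-SVP//B3LYP-D3(BJ)/def2-SVP gives a barrier, counted from the reactant at its lowest located minimum, that is 2.6 kcal/mol higher, in electronic energy in the gas phase. Finally, with B3LYP-D3(BJ)/def2-SVP as the reference, PBE0-D3(BJ)/def2-TZVP//B3LYP-D3(BJ)/def2-SVP gives a barrier, counted from the reactant at its lowest located minimum, that is 1.2 kcal/mol higher, in electronic energy in the gas phase.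

Where does the step lead? The path closes with a reaction energy that comes to 2.3 kcal/mol in electronic energy between the minima at the two ends of the path at B3LYP-D3(BJ)/def2-SVP in the gas phase. It also shows a reaction energy that comes to 5.1 kcal/mol in electronic energy between the minima at the two ends of the path at ωB97M-V/def2-TZVP//B3LYP-D3(BJ)/def2-SVP in the gas phase. The products reach a reaction energy that comes to 13.3 kcal/mol in electronic energy between the separate, relaxed molecules of the two sides at ωB97M-V/def2-TZVP//B3LYP-D3(BJ)/def2-SVP in the gas phase. The blind forecast of -3.0 kcal/mol for the reaction energy in electronic energy between the separate, relaxed molecules of the two sides at ωB97M-V/def2-TZVP//B3LYP-D3(BJ)/def2-SVP in the gas phase turned out 16.3 kcal/mol too low.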